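The drawn reaction is `C1CC[C@]2(C[CH2:6][C@H](/C=N/OCCCN)[C@]2(C1)C)O.c1c2C([N:5]([O:8])C(=O)c2ccc1)=O>>C1CC[C@@]2([C@](C)(C1)[C@@H](/C=N/OCCCN)[CH:6]C2)O.c1cccc2c1C(=O)[N:5](C2=O)[OH:8]`. The substrate is a fused bicycle, a six-membered ring sharing one bond with a five-membered ring. One shared carbon bears a methyl group and the other a hydroxyl group. C6 is a methylene of the five-membered ring. Its ring neighbour carries a side chain in which a carbon-nitrogen double bond leads through oxygen to a three-carbon chain with a terminal amino group. The partner is the phthalimide oxyl, with its radical oxygen O8 bonded to the imide nitrogen N5. Between the two sides, C6-H6 breaks and H6-O8 forms, leaving a radical centre at C6 and a hydroxyl group on N5.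

The reaction is a hydrogen atom transfer to the phthalimide N-oxyl radical.

The forecaster was given the structures, the changing bonds, the method and what was asked, but no number. The forecaster reasoned that the electrophilic oxyl would be attacking an unactivated secondary site. It thought the new radical at C6 would gain no delocalisation from the carbon-nitrogen double bond. It judged the tertiary hydroxyl group too remote to activate the bond under attack. Contacts between the polar amine or hydroxyl groups and the imide might hold the partners together, and the forecaster reasoned that part of this stabilisation would be given up at the saddle point. The forecaster argued that the carbon-hydrogen bond being broken should be stronger than the oxygen-hydrogen bond being formed. The step should therefore be endothermic, with a late transition state that has H6 closer to O8 than to C6.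

Values are gas-phase electronic energy, counted from the complex of both partners. Behind both energies and geometries stands OrbMol v2, a neural network potential. The potential stands in for ωB97M-V with def2-TZVPD. Each electronic energy holds a correction from a small network trained on like steps at the potential's target DFT level.

The transfer of H6 has an activation barrier of 26.2 kcal/mol. The blind guess of 18.0 kcal/mol for the barrier was 8.2 kcal/mol too low. The step comes with a 16.7 kcal/mol reaction energy between the two end minima, where the products remain together as one complex. A single arrangement and conformer of the partners was followed, and a lower one is not ruled out.

The geometries come next, beginning on the imide side, where the optimised structures have an N5-O8 distance of 1.25 Å at the reactant end, an N5-O8 distance of 1.33 Å at the saddle point and an N5-O8 distance of 1.36 Å at the path's end. The breaking bond shows a C6-H6 length of 1.09 Å at the start of the path and a C6-H6 distance of 1.31 Å at the saddle. The forecast of 1.35 Å for C6-H6 turned out 0.04 Å too long. The forming bond shows an H6-O8 length of 0.98 Å at the product end of the path and an H6-O8 distance of 1.21 Å at the saddle point. The forecast of 1.19 Å for H6-O8 proved 0.02 Å too short. Zero-point energy is left out of the electronic energies, while a hydrogen moves in this step.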